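On the left of `C[O:1][CH:9](O)[CH2:7][OH:8]>>C[O:1][CH2:7][CH:9](O)[OH:8]`, C9 carries a methoxy group through O1 and also a hydroxyl group, and the neighbouring carbon C7 carries the hydroxyl oxygen O8. What changes in this step is this: two carbon-oxygen bonds form and two carbon-oxygen bonds break; the class of this step holds steps that start from one molecule, taken from two public data sets and computed anew, that share one pattern of such changes with it. The class takes in which changing bonds share an atom and leaves out all else in a structure; in size the members go up to 9 non-hydrogen atoms.

The reactant is the hemiacetal of glycolaldehyde with methanol: a neutral open chain of two carbons, with no double bond anywhere in it. O1 bears a methyl group beyond its bond to C9, and O8 bears a hydrogen beyond its bond to C7. The reacting carbons carry hydrogens as well, one on C9 and two on C7. C9-O1 breaks and C7-O1 forms, which takes the methoxy group over to the neighbouring carbon. C7-O8 breaks and C9-O8 forms, which takes the hydroxyl group the other way along the chain. At the saddle point C9, O1, C7 and O8 are the four atoms of a ring. The product is the hydrate of methoxyacetaldehyde: C9 now bears two hydroxyl groups, and C7 bears the methoxy group.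

Geometries from B3LYP-D3(BJ)/def2-SVP; on them electronic energies in the gas phase, barriers from the minimum at the reactant end of the path. At B3LYP-D3(BJ)/def2-SVP this step's barrier is 87.8 kcal/mol, at ωB97M-V/def2-TZVP 90.3 kcal/mol: a move by +2.5 kcal/mol. The 127 steps of its class computed alike show +3.4 kcal/mol in the median for that change, eight of ten between +0.9 kcal/mol and +5.3 kcal/mol: this step lies inside that span. The barrier at ωB97M-V/def2-TZVP of a next step computed alike is estimated by its barrier at B3LYP-D3(BJ)/def2-SVP with the class's median added, give or take 2.5 kcal/mol: of the steps counted, eight of ten or more bear that out. This step's own barriers, 87.8 kcal/mol at B3LYP-D3(BJ)/def2-SVP and 90.3 kcal/mol at ωB97M-V/def2-TZVP, differ by 2.5 kcal/mol; the class's median added gives a sum of 91.2 kcal/mol, 0.9 kcal/mol away: within the allowance. This step is itself among the 127 steps counted.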